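Two bonds have to form and one has to break in `COc1cccc([C:8]#[CH:5])c1.C[S:7][OH:4]>>COc1cccc([C:8](=[CH2:5])[S@@:7](C)=[O:4])c1`: C5-H4 and C8-S7 are the new bonds, and O4-H4 is the one lost. The step drawn here, read from left to right, is a syn addition of a sulfenic acid to an alkyne over five centres, giving the vinyl sulfoxide. Partner A is `[CH:5]#[C:8]c1cccc(OC)c1`, which bears C5 and C8, and partner B is `C[S:7][OH:4]`, which bears O4, S7 and H4.

Let us read the board atom by atom. C5-C8 is drawn triple on the left and double on the right. C8 carries the aryl ring with its methoxy group in the meta position, and C5 carries one hydrogen. In partner B, S7 carries a methyl group and is bonded to O4, and O4 carries H4. On the right, S7 is bonded to C8, the former H4 is bonded to C5, and O4 remains on S7 as the sulfoxide oxygen, with O4-S7 now drawn double instead of single.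

That leaves us with open questions. Do these bonds change in one stage or in more? How far has each come at the saddle point? Which partner gives electrons, and what does it cost to bend each one into shape?

We need one convention in the corner of the board. By bond order is meant the Wiberg bond order in the IAO basis, by charge the IAO charge, at B3LYP-D3(BJ)/def2-SVP.

Now the transition state itself. Its optimised structure has 1.45 Å for C5-H4 and 2.40 Å for C8-S7 and 1.16 Å for O4-H4 at the transition state. For scale, we write beside these O4-H4 at 0.97 Å at the reactant end of the path, and on the other side C8-S7 at 1.84 Å at the product end of the path and C5-H4 at 1.09 Å.

How far has each bond come? C5-H4 stands at 38% of its change in bond order at the transition state, C8-S7 stands at 42% of its change in bond order and O4-H4 stands at 39% of its change in bond order. The three forming and breaking bonds have made 40% of their change in bond order on average, and this is an early transition state. And the link between the two alkyne carbons? The saddle point has a C5-C8 bond order of 2.32 at the transition state.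

H4 is the one atom in transit, between O4 and C5, and we ask how its two bonds relate. Along the path O4-H4 and C5-H4 change together, and at the transition state, O4-H4 and C5-H4 are about equally far along. Along the path the bonds change in one stage.

Now the electrons. Which way do they move between the partners? Partner B has given up 0.16 e of charge at the transition state, and partner A has taken up 0.16 e of charge at the transition state. On the side of partner B we place S7 with a charge of 0.32 e at the reactant end of the path beside S7 with a charge of 0.60 e at the transition state. On the side of partner A we place C5 with a charge of -0.22 e at the reactant end of the path beside C5 with a charge of -0.35 e at the transition state. We also look at the frontier orbitals across the two pairings. The gap from the HOMO of partner A to the LUMO of partner B at B3LYP-D3(BJ)/def2-SVP, 6.1 eV, is larger than the gap from the HOMO of partner B to the LUMO of partner A at B3LYP-D3(BJ)/def2-SVP, 5.1 eV.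

Now the energies. Read every energy as electronic energy at ωB97M-V/def2-TZVP on geometries from B3LYP-D3(BJ)/def2-SVP in the gas phase unless the sentence names something else, and every barrier as measured from the separated molecules. How high is the climb? The calculation gives a barrier above the separated molecules, in electronic energy at ωB97M-V/def2-TZVP//B3LYP-D3(BJ)/def2-SVP in the gas phase that comes to 12.0 kcal/mol.

What does it cost to bend each partner into shape, and what comes back from their contact? The 18.4 kcal/mol of electronic energy to distort partner A, the 18.8 kcal/mol of electronic energy to distort partner B and the electronic interaction energy of -31.3 kcal/mol between them add up to the barrier of 5.9 kcal/mol in electronic energy above the separated molecules at B3LYP-D3(BJ)/def2-SVP in the gas phase.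

Where does the step end? The computed step closes with a reaction energy of -31.9 kcal/mol between the separate, relaxed molecules of the two sides, in electronic energy at ωB97M-V/def2-TZVP//B3LYP-D3(BJ)/def2-SVP in the gas phase.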